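`C=CC[N+:4](=[CH2:5])[O-:9].CO[C:7](C)=[CH2:6]`

The reacting atoms form a ring of five: C5, N4 and O9 of one partner, C6 and C7 of the other. The first partner is `C=CC[N+:4](=[CH2:5])[O-:9]`. Its nitrogen N4 carries a formal positive charge, an allyl group, a double bond to the methylene carbon C5 and a single bond to O9, which carries the formal negative charge. The second partner is `CO[C:7](C)=[CH2:6]`, in which the methylene carbon C6 is doubly bonded to C7, and C7 bears a methyl group and a methoxy group. The product is `C=CC[N:4]1[CH2:5][CH2:6][C@@:7](C)(OC)[O:9]1`, a saturated ring of five atoms in which O9 is joined to both N4 and C7.

Reading the two sides against each other gives the list of changes. Two bonds form: C5-C6 forms between the two methylene carbons, and O9-C7 forms between the oxygen and the substituted carbon. C5-N4 drops to a single bond, and C6-C7 drops to a single bond as well. N4-O9 is drawn single on both sides. C7 ends with four different neighbours and becomes a stereocentre. The transition state of the calculation is the endo one. Endo and exo go by the alkene's methyl group here, and not by its ether group.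

The drawn structures leave several things open. Does the path pass through an intermediate? Where in the course of the bond changes does the transition state lie? How long are the two new bonds there, and how high is the barrier?

Two conventions are needed for what comes next: bond orders are Wiberg bond orders in the IAO basis and charges are IAO charges. As for the energies, energies are given in electronic energy at B3LYP-D3(BJ)/def2-SVP in the gas phase, unless something else is named, and a barrier is counted from the complex of the two partners.

On the number of stages, the path has a single stage. The walk along the path begins at the reactant end, where the quantities to look at are the two distances between the partners, carbon to carbon and oxygen to carbon, and the energy that belongs to them. In the calculation, at 2% of the stretch of the path in which the bonds change the electronic energy at B3LYP-D3(BJ)/def2-SVP in the gas phase is 6.6 kcal/mol above the complex of the two partners, with C5-C6 at 2.70 Å (bond order 0.06), O9-C7 at 2.62 Å (0.05).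

The next thing to look for is the top of the profile and the same two contacts there. The computed path shows that at 38% of that stretch the energy is 13.8 kcal/mol, with C5-C6 at 2.15 Å (bond order 0.39), O9-C7 at 2.30 Å (0.23). By a second criterion, judged by how far the bond changes have come, the transition state is early. The height of this point is a barrier in electronic energy above the complex of the two partners at B3LYP-D3(BJ)/def2-SVP in the gas phase that comes to 13.8 kcal/mol. A single-point energy on the same geometry yields a barrier in electronic energy above the complex of the two partners at ωB97M-V/def2-TZVP//B3LYP-D3(BJ)/def2-SVP in the gas phase that comes to 16.4 kcal/mol.

How far along the path does each new bond reach the midpoint of its change? For the carbon-carbon bond, C5-C6 is half changed at 44% of the stretch of the path in which the bonds change; for the carbon-oxygen bond, O9-C7 is half changed at 62% of that stretch.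

Beyond the saddle point the ring closes. What remains to inspect is a point on the product side, again with both new bonds and the energy relative to the starting complex. Here the optimised path has the following state: at 76% of the stretch of the path in which the bonds change the electronic energy at B3LYP-D3(BJ)/def2-SVP in the gas phase is 7.5 kcal/mol below the complex of the two partners, with C5-C6 at 1.60 Å (bond order 0.92), O9-C7 at 1.91 Å (0.60).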